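Which bonds must be made and broken between the labelled atoms in `N#CC/C=[C:6]1/[CH2:4][C:1](=O)[O:5]1>>N#CCC=[C:6]=[O:5].O=[C:1]=[CH2:4]`, and what sits at those atoms?

The step drawn here, read from left to right, is a [2+2] cycloreversion of a 4-alkylidene beta-lactone to two ketenes.

C4-C6 and C1-O5 break, and no bond forms between atoms that are unbonded in the reactant. C4-C1 rises to a double bond, and O5-C6 rises to a double bond. The reactant holds a four-membered ring of C1, C4, C6 and O5. C1 is the carbonyl carbon of the lactone and bears an exocyclic oxygen; C4 is a methylene carbon with two hydrogens; C6 bears O5 and an exocyclic double bond to a carbon that carries one hydrogen and a cyanomethyl group. The two products are ketenes: the unsubstituted ketene `[CH2:4]=[C:1]=O` holds C4 and C1, and the cyanomethyl ketene `N#CCC=[C:6]=[O:5]` holds C6 and O5.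

Every barrier is taken from the reactant at its lowest located minimum; all barriers rest on electronic energies from B3LYP-D3(BJ)/def2-SVP; the structures are the gas-phase ones throughout, and a solvent model is laid on them in single-point calculations. This step's barrier stands at 46.0 kcal/mol in the gas phase and at 40.0 kcal/mol in a conductor-like polarizable continuum model of acetonitrile; that makes a shift of -6.0 kcal/mol. Among the steps counted for the class, 55 in all, the barrier shifts by a median of -4.7 kcal/mol, in eight of ten steps by -7.1 kcal/mol to -2.9 kcal/mol; this step is one of the counted; it lies within that span. Where a further step of this class comes in, take 4.7 kcal/mol off its barrier in the gas phase to estimate the one in the conductor-like model of acetonitrile, in most cases within 2.4 kcal/mol, the farthest that the span runs from its median; the margin tells how well the one medium's barrier can stand in for the other's, nothing on the continuum model's accuracy; more than half of the median shift is margin here (2.4 kcal/mol of 4.7 kcal/mol): the direction carries to a further step, the size much less so. With this step's own numbers the rule reads 46.0 kcal/mol less 4.7 kcal/mol, or 41.3 kcal/mol; in the conductor-like model of acetonitrile the calculation finds 40.0 kcal/mol, and that leaves 1.3 kcal/mol, inside the margin; the barrier in the gas phase, left as it is, lies 6.0 kcal/mol from the value computed in the conductor-like model of acetonitrile.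

How often such an estimate holds was counted on some computed cases of the class; for further cases it may hold less often.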